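The bonds to make and break stand in the drawing `CC(C)C[S@@:6](=O)[O:9][CH2:4][C:7]#[CH:5]>>CC(C)C[S@:6](=O)([CH:5]=[C:7]=[CH2:4])=[O:9]`: C5-S6 forms and C4-O9 breaks. On the left, S6 holds O9, O9 holds the methylene carbon C4, and C4 is joined through C7 to the alkyne end C5. On the right, C5 sits directly on S6, and O9 is attached to S6 alone. The branched alkyl group stays on S6 on both sides. In the drawing, O9-S6 rises to a double bond, C7-C4 gains double-bond character, and the triple bond C5-C7 becomes a double bond.

As drawn, from left to right, this step is a [2,3] rearrangement of a propargyl sulfinate to an allenyl sulfone.

At the saddle point, S6, O9, C4, C7 and C5 form a ring of five atoms. The saddle point and the minima on both sides were optimised at B3LYP-D3(BJ)/def2-SVP, and every other level here is a single point on those geometries. How high is the barrier to this change? How far does that number differ from one level to the next? What sign does the reaction energy carry at each level?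

The level here is B3LYP-D3(BJ)/def2-SVP in the gas phase and the kind of energy electronic energy, save where another is named; a barrier is measured from the reactant at its lowest located minimum.

Begin with the shifts, and with the dispersion term alone: at B3LYP-D3(BJ)/def2-SVP, in electronic energy, the D3(BJ) dispersion term moves the barrier, counted from the reactant at its lowest located minimum, by 0.7 kcal/mol, which counts as about the same. Now change the basis set and keep the B3LYP-type treatment of the geometry's own level in place. With the first of these basis sets, set against B3LYP-D3(BJ)/def2-SVP, B3LYP-D3(BJ)/6-31G(d)//B3LYP-D3(BJ)/def2-SVP lowers the barrier, counted from the reactant at its lowest located minimum, by 3.2 kcal/mol, both in electronic energy in the gas phase. With the second, set against B3LYP-D3(BJ)/def2-SVP, B3LYP-D3(BJ)/def2-TZVP//B3LYP-D3(BJ)/def2-SVP lowers the barrier, counted from the reactant at its lowest located minimum, by 6.5 kcal/mol, both in electronic energy in the gas phase. Two further levels bring another functional. One of them also brings another basis set: set against B3LYP-D3(BJ)/def2-SVP, M06-2X/def2-TZVP//B3LYP-D3(BJ)/def2-SVP lowers the barrier, counted from the reactant at its lowest located minimum, by 2.5 kcal/mol, both in electronic energy in the gas phase. The other keeps the basis set of the geometry's own level: set against B3LYP-D3(BJ)/def2-SVP, PBE0-D3(BJ)/def2-SVP//B3LYP-D3(BJ)/def2-SVP lowers the barrier, counted from the reactant at its lowest located minimum, by 4.3 kcal/mol, both in electronic energy in the gas phase.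

Now the barriers themselves, in the same order of levels: with the saddle point and the minima on both sides kept as optimised at B3LYP-D3(BJ)/def2-SVP, the barrier in electronic energy above the reactant at its lowest located minimum in the gas phase comes to 34.3 kcal/mol at B3LYP-D3(BJ)/def2-SVP, 35.0 kcal/mol at B3LYP/def2-SVP, 31.1 kcal/mol at B3LYP-D3(BJ)/6-31G(d), 27.8 kcal/mol at B3LYP-D3(BJ)/def2-TZVP, 31.8 kcal/mol at M06-2X/def2-TZVP and 30.0 kcal/mol at PBE0-D3(BJ)/def2-SVP.

The reaction energies come next, in that order again. For the change from `C#CCO[S@](=O)CC(C)C` to `C=C=CS(=O)(=O)CC(C)C`, the calculation has a 0.3 kcal/mol reaction energy at B3LYP-D3(BJ)/def2-SVP in the gas phase, in electronic energy, between the reactant and the product, each at its lowest located minimum. With the dispersion term left out, the figure is a 0.6 kcal/mol reaction energy at B3LYP/def2-SVP//B3LYP-D3(BJ)/def2-SVP in the gas phase, in electronic energy, between the reactant and the product, each at its lowest located minimum. The two changes of basis set give a -5.2 kcal/mol reaction energy at B3LYP-D3(BJ)/6-31G(d)//B3LYP-D3(BJ)/def2-SVP in the gas phase, in electronic energy, between the reactant and the product, each at its lowest located minimum and a -15.0 kcal/mol reaction energy at B3LYP-D3(BJ)/def2-TZVP//B3LYP-D3(BJ)/def2-SVP in the gas phase, in electronic energy, between the reactant and the product, each at its lowest located minimum. The two levels with another functional give a -9.8 kcal/mol reaction energy at M06-2X/def2-TZVP//B3LYP-D3(BJ)/def2-SVP in the gas phase, in electronic energy, between the reactant and the product, each at its lowest located minimum and a -3.7 kcal/mol reaction energy at PBE0-D3(BJ)/def2-SVP//B3LYP-D3(BJ)/def2-SVP in the gas phase, in electronic energy, between the reactant and the product, each at its lowest located minimum.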